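`N#C[c:4]1[cH:9][cH:1]o[cH:8]1.C1CC1[CH:3]=[O:6]>>N#C[C:4]1=[CH:9][C@H:1]2O[C@@H:8]1[O:6][C@@H:3]2C1CC1`

`CO[c:4]1[cH:9][cH:1]o[cH:8]1.C1CC1[CH:3]=[O:6]>>CO[C:4]1=[CH:9][C@H:1]2O[C@@H:8]1[O:6][C@@H:3]2C1CC1`

As drawn, from left to right, either reaction is a hetero-Diels-Alder reaction of a diene with a heterodienophile.

The cyano member and the methoxy member differ at a single position: C4 of the furan ring carries a cyano group in the cyano member and a methoxy group in the methoxy member. In each, the furan is the diene, a ring of five atoms in which C1 and C8 are bonded to the ring oxygen and C9 and C4 are the inner carbons. The heterodienophile in both is cyclopropanecarbaldehyde, whose carbonyl carbon C3 bears the cyclopropyl ring and is double-bonded to O6. In both reactions, two bonds form, C1-C3 and C8-O6, and none is drawn as breaking. C3-O6 drops to a single bond, as do C1-C9 and C4-C8, while C9-C4 rises to a double bond. At the transition state of each member, the reacting atoms form a ring of six atoms, and the shape is exo, with cyclopropyl as the reference group. The varied group stands on C4, an atom of neither new bond and the neighbour of C8. Each product is a bridged bicycle with bridgeheads C1 and C8, linked by the former ring oxygen, by C9-C4 and by C3-O6; C3 bears the cyclopropyl ring, and C4 keeps the varied group.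

All barriers here are electronic energies in the gas phase; the energies at both levels rest on the geometries optimised at B3LYP-D3(BJ)/def2-SVP; for either member a barrier is the height above the separated molecules; two barriers that lie 1.0 kcal/mol or less apart count as too close to call.

The barriers at M06-2X/def2-TZVP are 30.3 kcal/mol for the cyano member and 29.6 kcal/mol for the methoxy member; with 0.7 kcal/mol between the two, the barriers are too close to call.

At ωB97M-V/def2-TZVP, the cyano member has a barrier of 29.3 kcal/mol and the methoxy member one of 28.0 kcal/mol; the methoxy member's is the lower by 1.3 kcal/mol.

The cyano member's barrier moves by -1.0 kcal/mol from M06-2X/def2-TZVP to ωB97M-V/def2-TZVP, the methoxy member's by -1.6 kcal/mol; taken as the methoxy member's barrier less the cyano member's, the gap is -0.7 kcal/mol at M06-2X/def2-TZVP and -1.3 kcal/mol at ωB97M-V/def2-TZVP, a move of 0.6 kcal/mol.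

For the 527 pairs counted in this class, which 530 reactions make up, by size, the median move is 0.5 kcal/mol for a barrier and 0.2 kcal/mol for a gap, and eight gaps of ten move by 0.4 kcal/mol or less; the order that is called at M06-2X/def2-TZVP, in 379 pairs, stands at ωB97M-V/def2-TZVP in 361, is turned round in none and is too close to call in 18; this pair is one of those counted.

For a further pair of this class, take the gap at M06-2X/def2-TZVP as the estimate of the gap at ωB97M-V/def2-TZVP, usually to within 0.4 kcal/mol; the barriers themselves move at least twice as far: 0.5 kcal/mol in the median against 0.2 kcal/mol; none of these numbers says how accurate either level is.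

Worked on this pair: a move of 0.6 kcal/mol, beyond the allowance of 0.4 kcal/mol; the order of the two is too close to call at M06-2X/def2-TZVP and called at ωB97M-V/def2-TZVP, with the methoxy member the lower.

How often such an estimate holds was counted on some computed cases of the class; for further cases it may hold less often.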